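`Fc1ccccc1[C@@H:7]([F:2])[CH2:4][SiH3:3]>>Fc1ccccc1[CH:7]=[CH2:4].[F:2][SiH3:3]`

`c1cc([C@@H:7]([F:2])[CH2:4][SiH3:3])ccn1>>[F:2][SiH3:3].c1cc([CH:7]=[CH2:4])ccn1`

The two reactions drawn here belong to one class: read from left to right, each is a four-centre beta-elimination of a 2-substituted ethylsilane.

The single change between the two structures is the ring on C7: a 2-fluorophenyl group in the 2-fluorophenyl member, a 4-pyridyl group in the 4-pyridyl member. In the 2-fluorophenyl member, a ring fluorine stands on the carbon next to the one bonded to C7; this fluorine is a different atom from F2 and stays on the ring. In the 4-pyridyl member, the ring nitrogen stands opposite the carbon bonded to C7. The rest of each reactant is a two-carbon chain. C7 carries a hydrogen, the fluorine F2 and the ring, and C4 is a methylene carbon carrying a silyl group with its silicon Si3. In both members, the Si3-F2 bond forms, and the Si3-C4 and C7-F2 bonds break. The C4-C7 bond rises to a double bond. The changed group stands directly on C7, an atom at which a bond breaks, and none of the ring atoms is a reacting atom. One product is fluorosilane in both members. The other is an alkene with the ring still on C7 and C4 as its methylene end.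

The kind of energy and the medium stay the same throughout: electronic energy, in the gas phase; the zero of both barriers is the reactant at its lowest located minimum; no lower barrier is named where the two lie within 1.0 kcal/mol; one set of geometries, from B3LYP-D3(BJ)/def2-SVP, serves both levels.

The barriers at B3LYP-D3(BJ)/def2-SVP are 32.4 kcal/mol for the 2-fluorophenyl member and 33.5 kcal/mol for the 4-pyridyl member, a gap of 1.1 kcal/mol with the 2-fluorophenyl member as the lower.

At B3LYP-D3(BJ)/def2-TZVP, the 2-fluorophenyl member has a barrier of 27.6 kcal/mol and the 4-pyridyl member one of 28.5 kcal/mol, a gap of 0.9 kcal/mol: too close to call.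

The 2-fluorophenyl member's barrier moves by -4.8 kcal/mol from B3LYP-D3(BJ)/def2-SVP to B3LYP-D3(BJ)/def2-TZVP, the 4-pyridyl member's by -5.0 kcal/mol; the gap, the 4-pyridyl member's barrier less the 2-fluorophenyl member's, goes from +1.1 kcal/mol to +0.9 kcal/mol: a move of 0.2 kcal/mol.

Taking the counted pairs of the class together, 174 pairs of 131 reactions, by size, the median move is 3.1 kcal/mol for a barrier and 0.5 kcal/mol for a gap, and eight gaps of ten move by 0.9 kcal/mol or less; among the 141 pairs with a called gap at B3LYP-D3(BJ)/def2-SVP the order is the same at B3LYP-D3(BJ)/def2-TZVP for 123, the other way round for none and too close to call for 18; this pair is among those counted.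

When a further pair of the class is taken up, carry the gap over from B3LYP-D3(BJ)/def2-SVP to B3LYP-D3(BJ)/def2-TZVP unchanged and allow 0.9 kcal/mol, which covers eight cases of ten; a barrier by itself moves by 3.1 kcal/mol in the median, at least twice as far as a gap (0.5 kcal/mol); these numbers leave aside how near either level comes to the truth.

For this pair the gap's move is 0.2 kcal/mol: within the 0.9 kcal/mol of eight in ten; the 2-fluorophenyl member has the lower barrier at B3LYP-D3(BJ)/def2-SVP; at B3LYP-D3(BJ)/def2-TZVP the two are too close to call.

How often such an estimate holds was counted on some computed cases of the class; for further cases it may hold less often.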